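What changes, bond by bond, in each of two reactions of one molecule into one molecule, and what does the calculation give for the pair?

The first reaction is `[H]/[N:10]=[C:14](/C)[O:5][CH:2]1[CH2:11][CH2:12]1>>C[C:14]([NH:10][CH2:11][CH:2]=[CH2:12])=[O:5]`. Its reactant is a cyclopropyl imidate. N10 is the imine nitrogen, with one hydrogen on it and a double bond to C14. C14 is the carbon of the imidate group: it bears a methyl group, N10 and O5. O5 is the oxygen with single bonds to C14 and C2. C2 is the ring carbon that carries O5 and one hydrogen. C11 and C12 are the two methylene carbons of the same ring, and C2, C11 and C12 make a ring of three carbon atoms.

The second reaction is `C[C@@H:13]1[N:4]=[CH:8][O:15][CH2:7]1>>C[C:13](=[N:4][CH:8]=[O:15])[CH3:7]`. Its reactant is a methyl-substituted oxazoline, a five-membered ring of C13, N4, C8, O15 and C7. C13 is the ring carbon that bears a methyl group and H13, and it is the one stereocentre of the molecule. H13 is the hydrogen on C13. N4 is the ring nitrogen, with a single bond to C13 and a double bond to C8. C8 carries one hydrogen and stands between N4 and O15. O15 is the ring oxygen, with single bonds to C8 and C7. C7 is the ring methylene, joined to O15 and to C13.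

The product of the first reaction is an open chain, an acetamide whose nitrogen bears an allyl group. O5-C2 breaks, and the oxygen leaves the ring carbon. C11-C12 breaks as well, and it is the ring bond that does not touch C2. With both of these bonds gone, the ring of three carbons is open. N10-C11 forms, and the nitrogen now bears the methylene carbon C11, which is still joined to C2. C2-C12 rises to a double bond, and C2 and C12 become the alkene end of the chain, with one hydrogen on C2 and two on C12. C14-O5 rises to a double bond. C14-N10 drops to a single bond. C14 is then the carbonyl carbon of an amide, and O5 is its carbonyl oxygen. N10 keeps its hydrogen and C14 keeps its methyl group. What stands in the product that was absent at the start is a carbon-carbon double bond and an amide group; what has gone is the ring and the double bond from carbon to nitrogen.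

The product of the second reaction is an open chain too, an imine of acetone whose nitrogen bears a formyl group. C7-O15 breaks, and the five-membered ring opens. C13-H13 breaks and C7-H13 forms, in the same step: H13 moves from C13 to C7, the carbon next to it. C7 goes from a ring methylene to a methyl group. C13-N4 rises to a double bond. C8-N4 drops to a single bond. O15-C8 rises to a double bond. C8 is then the carbon of a formyl group, with its one hydrogen kept and O15 as its oxygen. C13 now bears two methyl groups, one of them the old methyl group and the other built on C7, and it is a stereocentre no longer. What stands in the product that was absent at the start is a carbon-nitrogen double bond at C13 and a carbon-oxygen double bond at C8; what has gone is the ring, the stereocentre and the double bond between N4 and C8.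

Read side by side, the two drawings share a plan. Each reaction has one bond that forms, two that break, two that rise to a double bond and one that drops to a single bond. Each turns one ring into an open chain with the same atoms on both sides of the arrow. In each, one single bond from oxygen to a ring carbon breaks. In each, a carbon that bears oxygen and nitrogen moves its double bond from the nitrogen to the oxygen. That carbon carries a methyl group in the first reaction and a hydrogen in the second.

The drawings part in other ways. The first reaction starts from a ring of three carbon atoms with the imidate group outside the ring; the second starts from a ring of five atoms with its nitrogen and oxygen inside. The first reaction has seven heavy atoms, the second six. The new bond of the first reaction joins nitrogen to carbon, and the new bond of the second joins carbon to hydrogen. The first reaction ends with double bonds from carbon to oxygen and between two carbons; the second ends with double bonds from carbon to oxygen and from carbon to nitrogen.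

At the transition state of each reaction the reacting atoms form a ring of six atoms. Those six are all heavy atoms in the first reaction. In the second reaction five heavy atoms and H13 make up the six. The cyclopropyl imidate has nine bonds to hydrogen: three in the methyl group, one at C2, two each at C11 and C12, and one at N10. The oxazoline has seven: three in the methyl group, one at C13, two at C7 and one at C8.

Set side by side, one or more of the bonds that form or break in the second reaction end at a hydrogen atom, in the first reaction none does; both start from one molecule and end as one; the two are paired because their electronic barriers lie within 5.0 kcal/mol, their heavy atoms within three, they share no molecule and are not of one class.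

All barriers here stand at ωB97M-V/def2-TZVP on geometries from B3LYP-D3(BJ)/def2-SVP in the gas phase; each barrier is counted from the minimum at the reactant end of the path. Zero-point and thermal terms come from a frequency calculation at B3LYP-D3(BJ)/def2-SVP, at 298.15 K.

The barrier of the first reaction, kind by kind, in kcal/mol: 67.1 (electronic energy), 64.5 (with zero-point energy), 64.7 (enthalpy), 64.6 (free energy, harmonic, 1 atm), 64.5 (free energy, low modes after Grimme, 1 M).

The barrier of the second reaction, kind by kind, in kcal/mol: 66.4 (electronic energy), 61.7 (with zero-point energy), 61.9 (enthalpy), 61.7 (free energy, harmonic, 1 atm), 61.5 (free energy, low modes after Grimme, 1 M).

A move of the standard state from 1 atm to 1 M changes neither free-energy barrier: one species goes in and one saddle point comes out in each reaction. What is left of the last step once the standard state is set aside, about -0.1 in the first reaction and about -0.3 kcal/mol in the second, is the low modes' treatment after Grimme.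

The two barriers, within 1.0 kcal/mol of each other in electronic energy, lie 3.0 kcal/mol apart in free energy (low modes after Grimme, 1 M), the first reaction's the higher. Zero-point energy gives +2.1, the step to enthalpy 0.0, the step to free energy +0.1 and the last step +0.1 kcal/mol to the first reaction's barrier less the second's: in sum +2.3 kcal/mol, from +0.7 kcal/mol in electronic energy to +3.0 kcal/mol in free energy (low modes after Grimme, 1 M); a plus raises the first reaction's barrier against the second's. No other step moves the gap as far as zero-point energy does; among pairs of this kind (a hydrogen at the changing bonds in one reaction alone; both from one molecule to one) drawn as this one is, computed alike, in which one step leads at all, it is that step in 74 of every 100. Adding zero-point energy moves the second reaction's barrier by -4.7 and the first reaction's by -2.6 kcal/mol: the second reaction's step is the lower by 2.1 kcal/mol.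

C13-H13 joins H13 to the ring carbon that bears the methyl group and stands next to N4 in the second reaction as drawn. Above 2,500 cm-1 the first reaction has nine modes in the reactant and nine at the saddle point, the second seven and six; in both the first count equals the number of bonds to hydrogen atoms; C13-H13, the one bond to hydrogen that breaks in the second reaction, stands beside one such mode that is missing at its saddle point; the first reaction has no bond to hydrogen that breaks and keeps every such mode.

Bonds to hydrogen stand on carbon and nitrogen in the first reaction's reactant and on carbon alone in the second reaction's, and the modes above 2,500 cm-1 move the first reaction's barrier by +0.2 and the second's by -4.2 kcal/mol: the second reaction's part is the lower by 4.4 kcal/mol; all other modes together move the first's by -2.8 and the second's by -0.5 kcal/mol.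

The second reaction carries H13 from C13 to C7, and as in 79 of 100 pairs of this kind, the reaction with a hydrogen among the atoms whose bonds form or break has the lower zero-point step; this share is counted over all pairs of the kind, and asks only which zero-point step is the lower.

The modes above 2,500 cm-1 are the stretches of the bonds to hydrogen; in the second reaction the hydrogen whose bond breaks has no such stretch at the saddle point, and that stretch's zero-point energy comes off the barrier; all other modes together take back 2.3 kcal/mol of the 4.4 kcal/mol that the modes above 2,500 cm-1 put between the two zero-point steps.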